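`CC(C)(C)[C@H]1C[C@H:4]2[N:5]=[N:9][C@@H:6]1[CH:1]=[N:8]2>>CC(C)(C)[C@H]1C[CH:4]=[N:8][CH:1]=[CH:6]1.[N:9]#[N:5]`

`CC(=O)O[C@H]1C[C@H:4]2[N:5]=[N:9][C@@H:6]1[CH:1]=[N:8]2>>CC(=O)O[C@H]1C[CH:4]=[N:8][CH:1]=[CH:6]1.[N:9]#[N:5]`

Read from left to right, both reactions drawn here are of one class: each is a retro-Diels-Alder loss of dinitrogen from the bridged adduct of an azine and an alkene or allene.

The cage is the same in the tert-butyl member and the acetoxy member. Two bridgehead carbons, C4 and C6, are joined by three bridges of two atoms each. One bridge is N5 and N9, doubly bonded to each other, with N5 on C4 and N9 on C6. The second is C1 and N8, also doubly bonded, with C1 on C6 and N8 on C4. The third is a pair of saturated carbons: a methylene on C4 and a carbon with one hydrogen on C6. In both members, C6-N9 and N5-C4 break. N9-N5 rises to a triple bond, and N5 and N9 leave as dinitrogen. In the remaining ring, C6-C1 rises to a double bond, N8-C1 drops to a single bond and C4-N8 rises to a double bond. The one change between the members is the group on the saturated carbon bonded to C6: tert-butyl in one, attached through carbon, and acetoxy in the other, attached through oxygen. That carbon is next to C6 and is itself no reacting atom. The organic product is a six-membered ring with one nitrogen and two double bonds, and it still carries the group.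

Every barrier below is computed at B3LYP-D3(BJ)/def2-SVP in the gas phase; at 1.0 kcal/mol or less a gap counts as too close to call; one set of geometries, from B3LYP-D3(BJ)/def2-SVP, serves both kinds of energy, and the harmonic frequencies come from there too; for either member a barrier is the height above the reactant at its lowest located minimum; zero-point-corrected means that the zero-point energy of the harmonic vibrations is added to the electronic energy.

In electronic energy the barrier is 9.3 kcal/mol for the tert-butyl member and 6.9 kcal/mol for the acetoxy member: the acetoxy member has the lower barrier, by 2.4 kcal/mol.

The tert-butyl member comes to a barrier of 7.3 kcal/mol in the zero-point-corrected energy, the acetoxy member to one of 4.9 kcal/mol: the acetoxy member has the lower barrier, by 2.4 kcal/mol.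

Going from electronic energy to the zero-point-corrected energy, the barrier of the tert-butyl member moves by -2.0 kcal/mol, that of the acetoxy member by -2.0 kcal/mol; the gap, the acetoxy member's barrier less the tert-butyl member's, stays at -2.4 kcal/mol: unchanged to the tenth.

Across 416 counted pairs of 385 reactions in this class, 1.9 kcal/mol is the median size of a barrier's move and 0.1 kcal/mol that of a gap's; eight of ten gaps move by 0.1 kcal/mol or less; where the gap is called in electronic energy, in 71 pairs, the order holds in the zero-point-corrected energy in 59, turns in none and is too close to call in 12; this pair is one of those counted.

Where a further pair of the class comes in, the gap in electronic energy stands for the gap in the zero-point-corrected energy, give or take 0.1 kcal/mol in eight cases of ten; a barrier by itself moves by 1.9 kcal/mol in the median, at least twice as far as a gap (0.1 kcal/mol); what is counted is what the change of the kind of energy does to a pair's gap, not the error of the harmonic treatment.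

This pair's gap moves by 0.0 kcal/mol, within the allowance of 0.1 kcal/mol; the acetoxy member has the lower barrier in electronic energy and in the zero-point-corrected energy alike: the order holds.

How often such an estimate holds was counted on some computed cases of the class; for further cases it may hold less often.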